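`[CH:3]#[N+:4][NH-:2].C[C:6](C#N)=[CH2:5]`

The bonds to be made, C3-C6 and N2-C5, and the multiple bonds to be given up, C3-N4 and C6-C5, can all be read from `[CH:3]#[N+:4][NH-:2].C[C:6](C#N)=[CH2:5]>>C[C@:6]1(C#N)[CH:3]=[N:4][NH:2][CH2:5]1`. As drawn, from left to right, this step is a 1,3-dipolar cycloaddition of a nitrile imine to an alkene. Two bonds form and none breaks as drawn: C3-N4 drops to a double bond, and C6-C5 drops to a single bond.

The nitrile imine `[CH:3]#[N+:4][NH-:2]` is a chain of three heavy atoms. C3 carries one hydrogen and a triple bond to N4; N4 carries the formal positive charge and a single bond to N2; N2 carries the formal negative charge and one hydrogen. C3 and N2 are the two ends of this chain, and each end receives one new bond. The alkene `C[C:6](C#N)=[CH2:5]` offers its double bond between C5 and C6. C5 is a methylene end with two hydrogens. C6 has no hydrogen and carries a methyl group and a cyano group. The pairing as drawn joins the carbon end of the nitrile imine, C3, to the substituted carbon C6, and its nitrogen end, N2, to the methylene carbon C5. The methyl and cyano groups keep their own bonds as drawn.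

The product `C[C@:6]1(C#N)[CH:3]=[N:4][NH:2][CH2:5]1` holds a new five-membered ring, and the formal charges are gone. C6 now bears four carbon neighbours and is drawn as a stereocentre of one configuration. C3 keeps its hydrogen, and N2 keeps its hydrogen and now bears C5.

Geometries from B3LYP-D3(BJ)/def2-SVP; on them electronic energies in the gas phase, barriers from the separated molecules. The barrier of this step: 8.4 kcal/mol at M06-2X/def2-TZVP; 7.5 kcal/mol at ωB97M-V/def2-TZVP; the move, -0.9 kcal/mol. Eight of ten of the 173 steps of its class computed alike show a move between -1.7 kcal/mol and -0.7 kcal/mol, with a median of -1.2 kcal/mol: this step lies inside that span. What to allow for on a next step of this class computed alike: 0.5 kcal/mol around the barrier at M06-2X/def2-TZVP with the class's median added, as in eight of ten or more of these steps. Tried on this step: 7.2 kcal/mol expected, 7.5 kcal/mol found at ωB97M-V/def2-TZVP: off by 0.3 kcal/mol, inside the allowance.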